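`N#C[C:6]1=[C:5](c2ccc(Cl)cc2)[C@H:7]2O[C@@H:2]1[CH:4]=[CH:9]2`

The substituents of the bicycle sit on one carbon pair: C6 bears a cyano group, C5 bears a para-chlorophenyl ring, and a double bond joins the two. C5 is bonded to the bridgehead C7, and C6 to the bridgehead C2. Both bridgeheads carry one hydrogen and are linked through the ring oxygen. The remaining bridge, C4 and C9, is a plain double bond with one hydrogen on each carbon. The step as drawn is `N#C[C:6]1=[C:5](c2ccc(Cl)cc2)[C@H:7]2O[C@@H:2]1[CH:4]=[CH:9]2>>N#C[C:6]#[C:5]c1ccc(Cl)cc1.o1[cH:7][cH:9][cH:4][cH:2]1`. As drawn, from left to right, this step is a retro-Diels-Alder loss of an alkyne from a 7-oxanorbornadiene to a furan. Reading the two sides, C7-C5 and C2-C6 break, C6-C5 rises to a triple bond, C7-C9 and C4-C2 gain double-bond character, and C9-C4 drops to a single bond.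

The forecaster reasoned that the cyano group and the aryl ring should both conjugate with the new triple bond. It reasoned that the furan part would recover a stabilisation lost in the adduct. These factors were expected to bring the barrier below that of a carbocyclic analogue. Two new pi bonds should be weaker than the two sigma bonds lost, so the electronic reaction energy was expected to stay on the uphill side.

The level is ωB97M-V/def2-TZVP//B3LYP-D3(BJ)/def2-SVP in the gas phase and the energies are given in electronic energy, unless something else is named; a barrier is counted from the reactant at its lowest located minimum. The saddle point stands at a barrier of 39.9 kcal/mol in electronic energy above the reactant at its lowest located minimum at ωB97M-V/def2-TZVP//B3LYP-D3(BJ)/def2-SVP in the gas phase. The blind forecast of 27.0 kcal/mol for the barrier in electronic energy above the reactant at its lowest located minimum at ωB97M-V/def2-TZVP//B3LYP-D3(BJ)/def2-SVP in the gas phase lies 12.9 kcal/mol under the calculated value.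

That one saddle point carries several heights. The zero-point term is the opening correction. Going from electronic energy to electronic energy with zero-point energy at B3LYP-D3(BJ)/def2-SVP in the gas phase lowers the barrier, counted from the reactant at its lowest located minimum, by 2.4 kcal/mol. The corresponding height is a barrier of 37.5 kcal/mol in electronic energy with zero-point energy above the reactant at its lowest located minimum at ωB97M-V/def2-TZVP//B3LYP-D3(BJ)/def2-SVP in the gas phase. Thermal terms then give a barrier of 38.1 kcal/mol in enthalpy above the reactant at its lowest located minimum at ωB97M-V/def2-TZVP//B3LYP-D3(BJ)/def2-SVP in the gas phase. The series continues with a barrier of 36.5 kcal/mol in free energy (harmonic, 1 atm) above the reactant at its lowest located minimum at ωB97M-V/def2-TZVP//B3LYP-D3(BJ)/def2-SVP in the gas phase.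

The treatment of low modes after Grimme gives each vibration an entropy between that of a harmonic oscillator and that of a free rotor, closer to the rotor the softer the vibration, while zero-point energy and enthalpy stay harmonic. This treatment yields a barrier of 36.8 kcal/mol in free energy (low modes after Grimme, 1 atm) above the reactant at its lowest located minimum at ωB97M-V/def2-TZVP//B3LYP-D3(BJ)/def2-SVP in the gas phase. The other standard state gives a barrier of 36.5 kcal/mol in free energy (harmonic, 1 M) above the reactant at its lowest located minimum at ωB97M-V/def2-TZVP//B3LYP-D3(BJ)/def2-SVP in the gas phase. Its counterpart with the low-mode treatment is a barrier of 36.8 kcal/mol in free energy (low modes after Grimme, 1 M) above the reactant at its lowest located minimum at ωB97M-V/def2-TZVP//B3LYP-D3(BJ)/def2-SVP in the gas phase.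

What remains is where the step leads. The path has a 13.1 kcal/mol reaction energy in electronic energy between the minima at the two ends of the path at ωB97M-V/def2-TZVP//B3LYP-D3(BJ)/def2-SVP in the gas phase. The geometry method gives a 7.3 kcal/mol reaction energy in electronic energy between the minima at the two ends of the path at B3LYP-D3(BJ)/def2-SVP in the gas phase. The separated products show a 17.8 kcal/mol reaction energy in electronic energy between the separate, relaxed molecules of the two sides at ωB97M-V/def2-TZVP//B3LYP-D3(BJ)/def2-SVP in the gas phase. The blind forecast of 5.0 kcal/mol for the reaction energy in electronic energy between the separate, relaxed molecules of the two sides at ωB97M-V/def2-TZVP//B3LYP-D3(BJ)/def2-SVP in the gas phase lies 12.8 kcal/mol under the calculated value.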